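`[O:1]=[CH2:2].C[CH2:4][C:6](C)(O)[OH:9]`

What do the drawn structures show? In both members formaldehyde, `[O:1]=[CH2:2]`, meets a carbon that carries two hydroxyl groups and an ethyl group. That carbon is C6. In the methyl member, `C[CH2:4][C:6](C)(O)[OH:9]`, the fourth group on C6 is a methyl group; in the dimethylamino member, `CN(C)[C:6](O)([OH:9])[CH2:4]C`, it is a dimethylamino group bound through nitrogen. Nothing else differs.

Where does the varied group sit relative to the reacting atoms? It sits directly on C6, an atom that gives up a bond. Between reactants and products C2-C4 forms and O1-H9 forms, while C4-C6 breaks and H9-O9 breaks. In the product C6 has a double bond to O9, and the formaldehyde carbon has a single bond to O1. At the transition state the reacting atoms form a ring of six atoms. The products are propanol, `CCCO`, and either `CC(=O)O` or `CN(C)C(=O)O`.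

What would one expect from the structures alone? The forecaster reasoned that the nitrogen lone pair could feed electron density into the carbonyl group growing at C6. It thought that this would ease the departure of the ethyl group and would stabilise the developing double bond to O9. The methyl group was expected to offer only weak help of that kind. The forecaster argued that three heteroatoms on one carbon should make the amino reactant uncomfortable, while the acid product would gain amide-like delocalisation. The forecaster expected the dimethylamino member to have the lower barrier by a clear margin.

On the energies, unless something else is named, an energy here is an electronic energy at B3LYP-D3/TZVP in the gas phase, and a barrier is counted from the separate reactants, each as the data set optimised it on its own. The energies are the RGD1 data set's own, at B3LYP-D3/TZVP; the set assigned each saddle point to its reaction with a trained classifier and reports no path followed from any of them at a DFT level; bond orders and charges are ours, at B3LYP-D3(BJ)/def2-SVP on the data set's geometries. As to which member: the blind forecast that the dimethylamino member would have the lower barrier holds: the barrier in electronic energy at B3LYP-D3/TZVP in the gas phase (above the separate reactants, each as the data set optimised it on its own) for the dimethylamino member, 48.0 kcal/mol, is lower than that for the methyl member, 50.3 kcal/mol. For the size of the difference, the blind forecast of 5.0 kcal/mol for the gap by which the dimethylamino member would lie below the other, both barriers taken in electronic energy at B3LYP-D3/TZVP in the gas phase (above the separate reactants, each as the data set optimised it on its own), came out 2.7 kcal/mol too large. Set from one member to the other, the barrier in electronic energy at B3LYP-D3/TZVP in the gas phase (above the separate reactants, each as the data set optimised it on its own) of the dimethylamino member lies 2.3 kcal/mol below that of the methyl member.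

What of the bond on the substituted carbon? A word on terms: by bond order is meant the Wiberg bond order in the IAO basis, at B3LYP-D3(BJ)/def2-SVP on the data set's geometries. For C4-C6 the calculation finds that the two members are about the same in the C4-C6 distance and the share of its change in bond order that C4-C6 has made, all at the transition state. Within the methyl member, C4-C6 is further along than O1-H9 at the transition state of the methyl member, and at the transition state of the methyl member, H9-O9 is less advanced than C4-C6. Within the dimethylamino member, C4-C6 is further along than C2-C4 at the transition state of the dimethylamino member, and at the transition state of the dimethylamino member, H9-O9 is less advanced than C4-C6.

How does the proton stand between its two oxygens? O9 is bonded to C6, one atom from the varied group. On the bond that breaks, H9-O9 at the transition state of the dimethylamino member, 1.03 Å, is shorter than that bond at the transition state of the methyl member, 1.08 Å, and the share of its change in bond order that H9-O9 has made at the transition state of the methyl member, 35%, is larger than that at the transition state of the dimethylamino member, 26%. On the bond that forms, O1-H9 at the transition state of the methyl member, 1.34 Å, is shorter than that bond at the transition state of the dimethylamino member, 1.46 Å, and the share of its change in bond order that O1-H9 has made at the transition state of the dimethylamino member, 25%, is smaller than that at the transition state of the methyl member, 34%.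

What do the products say? In the computed energies, the reaction energy in electronic energy at B3LYP-D3/TZVP in the gas phase (between the molecules of the two sides, each as the data set optimised it on its own) for the dimethylamino member, -32.8 kcal/mol, is lower than that for the methyl member, -17.8 kcal/mol.

And the new carbon-carbon bond? In bond order, C2-C4 stands at 38% of its change in bond order at the transition state of the methyl member, and C2-C4 stands at 33% of its change in bond order at the transition state of the dimethylamino member. Does its length at the transition state go along with the barrier here?

In this pair the lower barrier in electronic energy at B3LYP-D3/TZVP in the gas phase goes with the longer C2-C4 distance at the transition state.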